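Start with what the forecaster could see, and what it could not. You should do the same, so take a moment with the drawing before anything else. The forecaster had the two structures, the bonds that change, the level and the medium, and it had no number of the calculation. Here is the step: `N#Cc1cccc([N:4]=[N+:3]=[N-:2])c1.C[C:9](CC#N)=[CH2:6]>>C[C@@:9]1(CC#N)[N:2]=[N:3][N:4](c2cccc(C#N)c2)[CH2:6]1`.

The step drawn here, read from left to right, is a 1,3-dipolar cycloaddition of an azide to an alkene.

Partner A is `N#Cc1cccc([N:4]=[N+:3]=[N-:2])c1`, which bears N2, N3 and N4, and partner B is `[CH2:6]=[C:9](C)CC#N`, which bears C6 and C9.

What can you read off the drawing? N2 is the open end of the azide, N3 sits in the middle, and N4 carries the aryl ring, whose cyano group stands meta to it. C9 carries a methyl group and a cyanomethyl group, while C6 is a bare methylene end. Two bonds form, N4-C6 and N2-C9. C6-C9 drops to a single bond, N4-N3 as well. The product carries a five-membered ring.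

So what did the forecaster make of all this? The forecaster reasoned that the cyano group would pull electron density out of the azide and lower its acceptor orbital. It expected the alkene to act as the donor in the pairing. How high would the barrier be? The forecaster reasoned that an unactivated alkene and the two groups on C9 would push the barrier up.

And how would the two new bonds share the work? The forecaster thought that the terminal nitrogen N2 would like to lead. It expected the methyl and cyanomethyl groups on C9 to push back against that. The forecaster reasoned that N4-C6 would gain from the open methylene end at C6, which it judged the more nucleophilic alkene terminus. The forecaster concluded that these effects would compete and that N4-C6 would come out slightly shorter than N2-C9. With each bond formed to a moderate extent, the transition state should lie central on the path.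

Now open the calculation and take the items one at a time. The path has a single stage, and its saddle point has a single imaginary frequency of 394i cm-1.

What about the lengths? Look at the bond from N4 to the methylene end. The optimised structure has N4-C6 at 2.14 Å at the transition state. The forecast of 2.15 Å for N4-C6 was 0.01 Å too long, which counts as a hit.

Turn to the other new bond, the one at the substituted carbon. Here the same structure has N2-C9 at 2.14 Å. The forecast of 2.25 Å for N2-C9 was 0.11 Å too long, which counts as a hit. N4-C6 at the transition state, 2.14 Å, and N2-C9, 2.14 Å, are about the same.

Where do these two bonds arrive? The ring closes with N4-C6 at 1.46 Å at the product end of the path and N2-C9 at 1.49 Å.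

How high is the climb, then? What follows is electronic energy at ωB97M-V/def2-TZVP on geometries from B3LYP-D3(BJ)/def2-SVP in the gas phase, with each barrier counted from the complex of the two partners, wherever nothing else is named.

Two barriers belong here, and you should keep their starting points apart. The calculation first offers a barrier of 13.0 kcal/mol at B3LYP-D3(BJ)/def2-SVP in the gas phase, in electronic energy, above the separated molecules. The second figure is a barrier of 24.5 kcal/mol at ωB97M-V/def2-TZVP//B3LYP-D3(BJ)/def2-SVP in the gas phase, in electronic energy, above the complex of the two partners. The blind forecast of 23.0 kcal/mol for the barrier in electronic energy above the complex of the two partners at ωB97M-V/def2-TZVP//B3LYP-D3(BJ)/def2-SVP in the gas phase was 1.5 kcal/mol too low, which counts as a hit.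

What does it cost to bring the two molecules into shape for the encounter? The electronic distortion energy of partner B at B3LYP-D3(BJ)/def2-SVP in the gas phase, 9.1 kcal/mol, is smaller than that of partner A, 22.9 kcal/mol. Against those costs stands an electronic interaction energy of -18.9 kcal/mol between the two distorted partners at the transition state at B3LYP-D3(BJ)/def2-SVP in the gas phase.

And the step as a whole? Once the ring has closed, the path ends with a -26.4 kcal/mol reaction energy at ωB97M-V/def2-TZVP//B3LYP-D3(BJ)/def2-SVP in the gas phase, in electronic energy, between the minima at the two ends of the path.

One question remains, the look of the transition state. Bond orders are Wiberg bond orders in the IAO basis and charges are IAO charges, at B3LYP-D3(BJ)/def2-SVP.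

Take the new bonds, since you have their lengths in mind already. The saddle point carries N4-C6 with a bond order of 0.34 at the transition state and N2-C9 with a bond order of 0.35. Now take the bonds that the two molecules brought with them. There you find N4-N3 with a bond order of 1.38, C6-C9 with a bond order of 1.51 and N3-N2 with a bond order of 2.10.

How far have the new bonds come? N4-C6 stands at 35% of its change in bond order, and N2-C9 stands at 36% of its change in bond order. On average the two forming bonds stand at 35% of their change in bond order. The blind forecast that the transition state would be central does not hold: this is an early transition state.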